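Take the structures first, and ask what sits on the reacting atoms: `[N-:7]=[N+:1]=[O:8].C[Si](C)(C)CC[C:6]#[CH:3]>>C[Si](C)(C)CC[c:6]1[n:7][n:1][o:8][cH:3]1`. As drawn, from left to right, this step is a 1,3-dipolar cycloaddition of nitrous oxide to an alkyne. On the left you have two molecules. The first is a chain of three atoms, with N1 in the middle carrying the formal positive charge, N7 at one end carrying the formal negative charge, and O8 at the other end. Neither end bears any further group. The second molecule is the alkyne, with its triple bond between C3 and C6. What sits on C3? A single hydrogen. And on C6? Two methylene groups in a row, the second of them bonded to a trimethylsilyl group. Which bonds form? You need two: O8-C3 and N7-C6. Each end of the chain is joined to one carbon of the triple bond. What is new in the product? A five-membered ring of C6, N7, N1, O8 and C3, where C3 now bears O8 and its hydrogen, and C6 bears N7 and the silyl-tipped chain. Both barriers are electronic energies in the gas phase, counted from the separated molecules, on geometries from B3LYP-D3(BJ)/def2-SVP. This step's barrier reads 23.1 kcal/mol at B3LYP-D3(BJ)/def2-SVP and 28.4 kcal/mol at ωB97M-V/def2-TZVP, a move by +5.3 kcal/mol. In its class the 119 steps computed alike have a median move of +5.5 kcal/mol; the middle eight tenths reach from +5.1 kcal/mol to +5.8 kcal/mol: this step lies inside that span. The barrier at ωB97M-V/def2-TZVP of a next step computed alike is estimated by its barrier at B3LYP-D3(BJ)/def2-SVP with the class's median added, give or take 0.4 kcal/mol: for eight of ten or more of the counted steps the allowance was enough. Before anything is added, this step's two barriers stand 5.3 kcal/mol apart; the sum with the median, 28.6 kcal/mol, is 0.2 kcal/mol off, within the allowance. This step belongs to the 119 steps counted.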